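`C=C/[CH:9]=[CH:3]\[CH:4]=[CH:8]/[CH2:1]C1CCC1>>C=C[CH2:9]/[CH:3]=[CH:4]\[CH:8]=[CH:1]\C1CCC1`

`C=C/[CH:9]=[CH:3]\[CH:4]=[CH:8]/[CH2:1]c1ccc(C(F)(F)F)cc1>>C=C[CH2:9]/[CH:3]=[CH:4]\[CH:8]=[CH:1]\c1ccc(C(F)(F)F)cc1`

The two reactions shown share their class: either one, taken from left to right as drawn, is a [1,5]-sigmatropic hydrogen shift.

The one change between the two reactions is the group on C1: the cyclobutyl member carries a cyclobutyl group there, and the 4-(trifluoromethyl)phenyl member carries a 4-(trifluoromethyl)phenyl group. The cyclobutyl group is a saturated ring of four carbon atoms. The 4-(trifluoromethyl)phenyl group is a benzene ring that bears a trifluoromethyl group para to its point of attachment.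

The left-hand side of each reaction is an open-chain triene with a vinyl unit at one end of the chain and C1 at the other, where C1 is a saturated carbon atom bearing H1. The right-hand side is an isomeric triene in which C9 is the saturated carbon atom bearing the former H1. For both members the right-hand side has the H1-C9 bond, and the H1-C1 bond is gone. C1-C8 rises to a double bond, and so does C4-C3. C8-C4 drops to a single bond, and so does C3-C9.

On both sides the changed group sits directly on C1, an atom whose bonds change. The atoms C8, C4 and C3 lie between C1 and C9. In the 4-(trifluoromethyl)phenyl member the trifluoromethyl group lies further off, across the benzene ring from C1.

The level B3LYP-D3(BJ)/def2-SVP and the gas phase are common to the four reaction energies; which member has the lower, that is the more negative, reaction energy is said only for differences above 1.0 kcal/mol; for both members the reaction energy is taken between the reactant and the product, each at its lowest located minimum, right-hand side less left-hand side; the same structures, optimised at B3LYP-D3(BJ)/def2-SVP, are used for both kinds of energy, and the harmonic frequencies come from that level; a molecule's zero-point-corrected energy takes in, beside the electronic energy, the energy that its harmonic vibrations keep at absolute zero.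

In electronic energy the reaction energy of the cyclobutyl member is 4.9 kcal/mol and that of the 4-(trifluoromethyl)phenyl member 1.0 kcal/mol, so that the 4-(trifluoromethyl)phenyl member lies 3.9 kcal/mol lower.

In the zero-point-corrected energy the cyclobutyl member shows a reaction energy of 4.4 kcal/mol, the 4-(trifluoromethyl)phenyl member one of 0.7 kcal/mol; the difference comes to 3.7 kcal/mol, and the lower value belongs to the 4-(trifluoromethyl)phenyl member.

The 4-(trifluoromethyl)phenyl member's reaction energy less the cyclobutyl member's equals the energy of an exchange on paper, in which the 4-(trifluoromethyl)phenyl member's reaction runs forwards and the cyclobutyl member's backwards.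

The cyclobutyl member's reaction energy shifts by -0.5 kcal/mol between electronic energy and the zero-point-corrected energy; the 4-(trifluoromethyl)phenyl member's shifts by -0.3 kcal/mol; the difference between the two changes by 0.2 kcal/mol, from -3.9 kcal/mol to -3.7 kcal/mol.

For 206 counted pairs from 137 reactions of the class, a reaction energy shifts by 0.2 kcal/mol in the median, a difference by 0.1 kcal/mol (sizes only); eight in ten differences change by 0.2 kcal/mol at most; a lower member can be named in electronic energy in 120 pairs: in the zero-point-corrected energy the same member is lower in 112, the other in none, and the call is too close in 8; this pair is one of the pairs counted for the class.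

On a further pair from this class, take the difference as it stands in electronic energy and use that value in the zero-point-corrected energy: eight pairs out of ten stay within 0.2 kcal/mol; of the 120 ranked pairs the ranking survives in 112; for a single reaction energy the median shift is 0.2 kcal/mol: at least twice a difference's 0.1 kcal/mol; whether the harmonic treatment is right in itself, these counts do not say.

Held against that rule, this pair's difference changes by 0.2 kcal/mol, within the rule's 0.2 kcal/mol; the ranking is the same both times: the 4-(trifluoromethyl)phenyl member lies lower in electronic energy and in the zero-point-corrected energy.

How often such an estimate holds was counted on some computed cases of the class; for further cases it may hold less often.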